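The reactant `C[CH:4]([NH2:7])[CH:2](N)[CH:8]=O` has a carbon chain that starts with a methyl group on C4. C4 also bears the amino group with N7. C4 is joined to C2, which holds a second amino group and the aldehyde group, whose carbon is C8.

Which bonds must change to take these groups apart? As drawn, the step is `C[CH:4]([NH2:7])[CH:2](N)[CH:8]=O>>C/[CH:4]=[CH:2]\N.O=[CH:8][NH2:7]`. The new bond N7-C8 forms. C2-C8 breaks, and C4-N7 breaks. C2-C4 rises to a double bond. The methyl group and the amino group on C2 stay where they are, on `C/C=C\N`, while `[NH2:7][CH:8]=O` holds N7, C8 and the carbonyl oxygen.

Where do these changes meet? In the calculation, the reacting atoms C2, C4, N7 and C8 form a ring of four atoms at the saddle point.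

How was that saddle point found? It and the minima on both sides were optimised at B3LYP-D3(BJ)/def2-SVP in the gas phase, and every other level below is a single point on those structures. Three questions are open: what barrier belongs to the geometry's own level, what the other levels give, and how large the shift is for each of them.

The level is B3LYP-D3(BJ)/def2-SVP in the gas phase and the energies are given in electronic energy, unless something else is named; a barrier is counted from the minimum at the reactant end of the path. For the saddle point and its reactant minimum, the calculation finds a barrier in electronic energy above the minimum at the reactant end of the path at B3LYP-D3(BJ)/def2-SVP in the gas phase that comes to 55.2 kcal/mol.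

What do the other levels give for this saddle point? The first single point yields a barrier in electronic energy above the minimum at the reactant end of the path at B3LYP/def2-SVP//B3LYP-D3(BJ)/def2-SVP in the gas phase that comes to 55.2 kcal/mol. Next comes a barrier in electronic energy above the minimum at the reactant end of the path at M06-2X/def2-TZVP//B3LYP-D3(BJ)/def2-SVP in the gas phase that comes to 59.9 kcal/mol. The remaining level returns a barrier in electronic energy above the minimum at the reactant end of the path at ωB97M-V/def2-TZVP//B3LYP-D3(BJ)/def2-SVP in the gas phase that comes to 59.3 kcal/mol.

And what separates the two ends of the path? The optimised structures carry a reaction energy of -7.4 kcal/mol in electronic energy between the minima at the two ends of the path at B3LYP-D3(BJ)/def2-SVP in the gas phase. The first single point on them yields a reaction energy of -9.1 kcal/mol in electronic energy between the minima at the two ends of the path at B3LYP/def2-SVP//B3LYP-D3(BJ)/def2-SVP in the gas phase. Next comes a reaction energy of -4.1 kcal/mol in electronic energy between the minima at the two ends of the path at M06-2X/def2-TZVP//B3LYP-D3(BJ)/def2-SVP in the gas phase. The remaining level returns a reaction energy of -3.4 kcal/mol in electronic energy between the minima at the two ends of the path at ωB97M-V/def2-TZVP//B3LYP-D3(BJ)/def2-SVP in the gas phase.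

How large is the shift in the barrier for each level? Beginning with the first single point, going from B3LYP-D3(BJ)/def2-SVP to B3LYP/def2-SVP//B3LYP-D3(BJ)/def2-SVP, in electronic energy in the gas phase, moves the barrier, counted from the minimum at the reactant end of the path, by 0.0 kcal/mol, which counts as about the same. For the next one, going from B3LYP-D3(BJ)/def2-SVP to M06-2X/def2-TZVP//B3LYP-D3(BJ)/def2-SVP, in electronic energy in the gas phase, raises the barrier, counted from the minimum at the reactant end of the path, by 4.7 kcal/mol. For the remaining one, going from B3LYP-D3(BJ)/def2-SVP to ωB97M-V/def2-TZVP//B3LYP-D3(BJ)/def2-SVP, in electronic energy in the gas phase, raises the barrier, counted from the minimum at the reactant end of the path, by 4.1 kcal/mol.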